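Look at the reactant `COC(O)C(N)C=C=N` with me, and then at its labelled form `C[O:1][CH:3](C(N)[CH:7]=[C:8]=N)[OH:4]`. What sits on the reacting atoms? C3 carries two oxygen atoms: O1, which also bears a methyl group, and O4, which bears the hydrogen H4. The carbon next to C3 holds an amino group, and it links C3 to C7. C7 is doubly bonded to C8, and C8 is doubly bonded to a terminal nitrogen.

Now the product, `[H]/N=[C:8](\[O:1]C)[CH2:7]C(N)[CH:3]=[O:4]`. What has to happen? The methoxy oxygen leaves C3 and arrives at C8: C3-O1 breaks, and C8-O1 forms. The hydroxyl hydrogen moves to carbon: O4-H4 breaks, and C7-H4 forms. C3-O4 rises to a double bond, which leaves an aldehyde group at C3. C7-C8 drops to a single bond. At the saddle point the reacting atoms form a ring of six atoms.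

The saddle point and the minima on both sides of it were optimised at B3LYP-D3(BJ)/def2-SVP. Every other level you meet today is a single point on those structures. How high is the barrier at each level, and how exactly is it counted? A convention comes before any energy: barriers are counted from the minimum at the reactant end of the path; unless something else is named they are given in electronic energy, in the gas phase, at B3LYP-D3(BJ)/def2-SVP.

With the convention fixed, you can take the levels one after another: the barrier in electronic energy above the minimum at the reactant end of the path in the gas phase, always with the saddle point and the minima on both sides as optimised at B3LYP-D3(BJ)/def2-SVP, comes to 42.8 kcal/mol at B3LYP-D3(BJ)/def2-SVP, 44.1 kcal/mol at B3LYP/def2-SVP, 51.2 kcal/mol at M06-2X/def2-TZVP and 47.6 kcal/mol at ωB97M-V/def2-TZVP.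

What about the reaction energy? The geometry's own level yields a -21.7 kcal/mol reaction energy in electronic energy between the minima at the two ends of the path at B3LYP-D3(BJ)/def2-SVP in the gas phase. With the dispersion term left off, the calculation has a -21.4 kcal/mol reaction energy in electronic energy between the minima at the two ends of the path at B3LYP/def2-SVP//B3LYP-D3(BJ)/def2-SVP in the gas phase. Next in line stands a -18.6 kcal/mol reaction energy in electronic energy between the minima at the two ends of the path at M06-2X/def2-TZVP//B3LYP-D3(BJ)/def2-SVP in the gas phase. The remaining level returns a -21.2 kcal/mol reaction energy in electronic energy between the minima at the two ends of the path at ωB97M-V/def2-TZVP//B3LYP-D3(BJ)/def2-SVP in the gas phase.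

Now the shifts of the barrier against the geometry's own level, in the same order. As for the dispersion term, at B3LYP-D3(BJ)/def2-SVP, in electronic energy, the D3(BJ) dispersion term lowers the barrier, counted from the minimum at the reactant end of the path, by 1.3 kcal/mol. Then comes the next level: set against B3LYP-D3(BJ)/def2-SVP, M06-2X/def2-TZVP//B3LYP-D3(BJ)/def2-SVP raises the barrier, counted from the minimum at the reactant end of the path, by 8.4 kcal/mol, both in electronic energy in the gas phase. And the remaining one: set against B3LYP-D3(BJ)/def2-SVP, ωB97M-V/def2-TZVP//B3LYP-D3(BJ)/def2-SVP raises the barrier, counted from the minimum at the reactant end of the path, by 4.7 kcal/mol, both in electronic energy in the gas phase.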